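`O=[N+]([O-])c1ccc([N:6]=[N+:3]=[N-:5])cc1.CC(=O)[C:2](C)=[CH2:1]`

What does the barrier of this step amount to, and how does its number move with the kind of energy and the level of theory?

C2 carries a methyl group and an acetyl group, C1 is a methylene end, N6 of the azide carries a phenyl ring with a nitro group para to it, and N5 is the free end of the azide: `O=[N+]([O-])c1ccc([N:6]=[N+:3]=[N-:5])cc1.CC(=O)[C:2](C)=[CH2:1]>>CC(=O)[C@:2]1(C)[N:5]=[N:3][N:6](c2ccc([N+](=O)[O-])cc2)[CH2:1]1`. The step drawn here, read from left to right, is a 1,3-dipolar cycloaddition of an azide to an alkene. As drawn, the new bonds N6-C1 and N5-C2 close a ring of five atoms, C1-C2 drops to a single bond and N6-N3 drops to a single bond. The saddle point is s-cis: the oxygen of the carbonyl group on C2 stands on the same side of its bond to C2 as the double bond C1-C2.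

The forecaster reasoned that the aryl azide was a moderate dipole and that the alkene was an electron-poor olefin substituted twice at one end. The forecaster inferred its barrier from these two features. For the reaction energy the forecaster reasoned that two sigma bonds would replace two pi bonds, and it expected the lost stabilisation of the azide and the new quaternary centre at C2 to temper the gain.

For what comes next, the level is ωB97M-V/def2-TZVP//B3LYP-D3(BJ)/def2-SVP in the gas phase, the energies are given in electronic energy and a barrier is counted from the separated molecules, unless something else is named. The calculation gives a barrier of 18.1 kcal/mol above the separated molecules, in electronic energy at ωB97M-V/def2-TZVP//B3LYP-D3(BJ)/def2-SVP in the gas phase. The blind forecast of 18.0 kcal/mol for the barrier in electronic energy above the separated molecules at ωB97M-V/def2-TZVP//B3LYP-D3(BJ)/def2-SVP in the gas phase turned out 0.1 kcal/mol too low, which counts as a hit.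

With the zero-point term included, the same saddle point has a barrier of 19.0 kcal/mol above the separated molecules, in electronic energy with zero-point energy at ωB97M-V/def2-TZVP//B3LYP-D3(BJ)/def2-SVP in the gas phase. The enthalpy of activation is the difference in enthalpy between the saddle point and the separated molecules. On that count the step has a barrier of 18.6 kcal/mol above the separated molecules, in enthalpy at ωB97M-V/def2-TZVP//B3LYP-D3(BJ)/def2-SVP in the gas phase. Turning to free energy, the step has a barrier of 31.7 kcal/mol above the separated molecules, in free energy (harmonic, 1 atm) at ωB97M-V/def2-TZVP//B3LYP-D3(BJ)/def2-SVP in the gas phase. The treatment of the low modes brings a barrier of 32.9 kcal/mol above the separated molecules, in free energy (low modes after Grimme, 1 atm) at ωB97M-V/def2-TZVP//B3LYP-D3(BJ)/def2-SVP in the gas phase. Changing the standard state gives a barrier of 29.8 kcal/mol above the separated molecules, in free energy (harmonic, 1 M) at ωB97M-V/def2-TZVP//B3LYP-D3(BJ)/def2-SVP in the gas phase. With both changes in place the step has a barrier of 31.0 kcal/mol above the separated molecules, in free energy (low modes after Grimme, 1 M) at ωB97M-V/def2-TZVP//B3LYP-D3(BJ)/def2-SVP in the gas phase.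

Now the level of theory: keeping the structures of the saddle point and of the minima on both sides as B3LYP-D3(BJ)/def2-SVP gave them, the barrier in electronic energy above the separated molecules in the gas phase is 11.4 kcal/mol at B3LYP-D3(BJ)/def2-SVP, 15.6 kcal/mol at B3LYP-D3(BJ)/def2-TZVP, 17.0 kcal/mol at ωB97X-D/6-311+G(d,p), 15.7 kcal/mol at ωB97X-D/def2-SVP and 18.1 kcal/mol at ωB97M-V/def2-TZVP. With the functional kept, set against B3LYP-D3(BJ)/def2-SVP, B3LYP-D3(BJ)/def2-TZVP//B3LYP-D3(BJ)/def2-SVP raises the barrier, counted from the separated molecules, by 4.2 kcal/mol; both barriers are in electronic energy in the gas phase. With the functional changed and the basis set kept, set against B3LYP-D3(BJ)/def2-SVP, ωB97X-D/def2-SVP//B3LYP-D3(BJ)/def2-SVP raises the barrier, counted from the separated molecules, by 4.3 kcal/mol; both barriers are in electronic energy in the gas phase. With functional and basis set both changed, set against B3LYP-D3(BJ)/def2-SVP, ωB97X-D/6-311+G(d,p)//B3LYP-D3(BJ)/def2-SVP raises the barrier, counted from the separated molecules, by 5.6 kcal/mol; both barriers are in electronic energy in the gas phase.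

The step ends with a reaction energy that comes to -26.5 kcal/mol between the minima at the two ends of the path, in electronic energy at ωB97M-V/def2-TZVP//B3LYP-D3(BJ)/def2-SVP in the gas phase. The geometry's level gives a reaction energy that comes to -21.7 kcal/mol between the minima at the two ends of the path, in electronic energy at B3LYP-D3(BJ)/def2-SVP in the gas phase. The two sides also show a reaction energy that comes to -31.1 kcal/mol between the separate, relaxed molecules of the two sides, in electronic energy at ωB97M-V/def2-TZVP//B3LYP-D3(BJ)/def2-SVP in the gas phase. As for the overall energy change, the blind forecast of -30.0 kcal/mol for the reaction energy in electronic energy between the separate, relaxed molecules of the two sides at ωB97M-V/def2-TZVP//B3LYP-D3(BJ)/def2-SVP in the gas phase turned out 1.1 kcal/mol too high, which counts as a hit.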